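`COC(=O)C[N+:7](=[CH2:9])[O-:1].N#Cc1cccc([C:8]#[CH:4])c1`

Two bonds have to be made here, C9-C8 and O1-C4, and you can read both straight off the reaction as drawn: `COC(=O)C[N+:7](=[CH2:9])[O-:1].N#Cc1cccc([C:8]#[CH:4])c1>>COC(=O)C[N:7]1[CH2:9][C:8](c2cccc(C#N)c2)=[CH:4][O:1]1`. Is anything drawn as broken? Nothing is cut outright, and both molecules stay whole in the product. What do you see changing instead? On the left C9 is joined to N7 by a double bond, and in the product C9-N7 drops to a single bond. C8-C4 is a triple bond on the left and a double bond on the right. As drawn, from left to right, this step is a 1,3-dipolar cycloaddition of a nitrone to an alkyne.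

Now walk round the product. Start at O1, go to N7, then C9, then C8, then C4, and you are back at O1: a ring of five atoms. N7 keeps its side chain with the ester group, C8 keeps the benzene ring with the cyano group, and C4 keeps its hydrogen.

So what are we after today? One saddle point lies between these two ends, and several numbers can be called its barrier. How high is it? And how far does the number move when the method changes while the structures stay put?

Let us fix the footing: what follows is electronic energy at ωB97M-V/def2-TZVP on geometries from B3LYP-D3(BJ)/def2-SVP in the gas phase, with each barrier counted from the separated molecules, wherever nothing else is named. Here the saddle point comes out with a 10.0 kcal/mol barrier above the separated molecules, in electronic energy at ωB97M-V/def2-TZVP//B3LYP-D3(BJ)/def2-SVP in the gas phase.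

Now take the same structures and change only the method behind the energy. What happens to the number? Keeping the structures of the saddle point and of the minima on both sides as B3LYP-D3(BJ)/def2-SVP gave them, the barrier in electronic energy above the separated molecules in the gas phase is 4.0 kcal/mol at B3LYP-D3(BJ)/def2-SVP, 10.6 kcal/mol at ωB97X-D/6-311+G(d,p), 12.2 kcal/mol at ωB97X-D/def2-TZVP and 10.0 kcal/mol at ωB97M-V/def2-TZVP. Next, the shifts against the level that supplied the geometries. In electronic energy in the gas phase, the change from B3LYP-D3(BJ)/def2-SVP to ωB97X-D/6-311+G(d,p)//B3LYP-D3(BJ)/def2-SVP raises the barrier, counted from the separated molecules, by 6.6 kcal/mol. And the next one along? In electronic energy in the gas phase, the change from B3LYP-D3(BJ)/def2-SVP to ωB97X-D/def2-TZVP//B3LYP-D3(BJ)/def2-SVP raises the barrier, counted from the separated molecules, by 8.2 kcal/mol.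

Where does the step lead? The step comes with a reaction energy that comes to -44.1 kcal/mol between the minima at the two ends of the path, in electronic energy at B3LYP-D3(BJ)/def2-SVP in the gas phase. The path ends with a reaction energy that comes to -46.8 kcal/mol between the minima at the two ends of the path, in electronic energy at ωB97M-V/def2-TZVP//B3LYP-D3(BJ)/def2-SVP in the gas phase.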